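In the reaction `C[C:3]1=[C:2](c2cccc(Cl)c2)[O:10][C:8](=[O:4])[C:5]1=[O:6]>>C[C:3]([C:2](c1cccc(Cl)c1)=[O:10])=[C:5]=[O:6].[C-:8]#[O+:4]`, C3 carries a methyl group, C2 carries a phenyl ring with chlorine at the meta position, and O10 stands next to C2 as the ring oxygen, while C5 and C8 each carry a carbonyl oxygen, O6 on C5 and O4 on C8. The step drawn here, read from left to right, is a loss of carbon monoxide from a furan-2,3-dione to an alpha-oxoketene. The left side holds a single molecule, `C[C:3]1=[C:2](c2cccc(Cl)c2)[O:10][C:8](=[O:4])[C:5]1=[O:6]`, with a ring of five atoms, four carbons and one oxygen. Its ring closes through O10, which links C2 to C8; C8 is bonded to C5, C5 to C3, and C3 is double-bonded to C2. C5 and C8 are adjacent carbonyl carbons. The right side holds two molecules. One is `C[C:3](=[C:5]=[O:6])[C:2](=[O:10])c1cccc(Cl)c1`, an open chain in which C3 links the ketene carbon C5 to the ketone carbon C2. The other is carbon monoxide, `[C-:8]#[O+:4]`, made up of C8 and O4, with a formal negative charge on C8 and a formal positive charge on O4. Two bonds break, O10-C8 and C8-C5, and both end at C8. No pair of atoms that stands apart in the reactant becomes bonded in the products. O10-C2 rises to a double bond, and C5-C3 rises to a double bond. C3-C2 drops to a single bond. C8-O4, drawn double in the ring, is drawn triple in carbon monoxide. Electronic energies in the gas phase are used throughout; the geometries come from B3LYP-D3(BJ)/def2-SVP and stay the same at both levels; each reaction energy is taken between the separate, relaxed molecules of the two sides. This step's reaction energy is 24.9 kcal/mol at B3LYP-D3(BJ)/def2-SVP and 17.3 kcal/mol at B3LYP-D3(BJ)/def2-TZVP; that is a shift of -7.6 kcal/mol. Over 350 counted steps of this class, shifts run from -7.7 kcal/mol to -6.1 kcal/mol in eight cases of ten, with a median of -6.6 kcal/mol; among those counted, this step lies inside that span. As to a further step of the class, the reaction energy at B3LYP-D3(BJ)/def2-TZVP is estimated as the one at B3LYP-D3(BJ)/def2-SVP less 6.6 kcal/mol; 1.1 kcal/mol is the margin (how far that span reaches from its median); such a margin covers the move from one level to the other and says nothing of the error left at the second. On this step: 24.9 kcal/mol less 6.6 kcal/mol gives 18.3 kcal/mol; the value computed at B3LYP-D3(BJ)/def2-TZVP is 17.3 kcal/mol, 1.0 kcal/mol away, inside the margin.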